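`[F:4][C:9][F:6].COc1ccccc1C(C)(C)[C:5]#[CH:1]>>COc1ccccc1C(C)(C)[C:5]1=[CH:1][C:9]1([F:4])[F:6]`

`[F:4][C:9][F:6].CC(C)(c1cccc(C#N)c1)[C:5]#[CH:1]>>CC(C)(c1cccc(C#N)c1)[C:5]1=[CH:1][C:9]1([F:4])[F:6]`

The two reactions shown share their class: either one, taken from left to right as drawn, is an addition of a singlet carbene to an alkyne (a cyclopropene forms).

Note to self: the reacting core is identical in the 2-methoxyphenyl member and the 3-cyanophenyl member. The left-hand side of each has two molecules. One is difluorocarbene, with C9 carrying F4 and F6. The other is a terminal alkyne: C1 carries a hydrogen, and C5 is bonded to a carbon with two methyl groups. That carbon also carries a benzene ring. The right-hand side of each has one molecule, the two partners joined. New on the right-hand side: C9-C1 and C9-C5, two bonds, both from the carbene carbon to the alkyne carbons. C1-C5 is a triple bond on the left-hand side and a double bond on the right-hand side. No bond is gone outright. The new ring has three members: a cyclopropene with both fluorine atoms on its saturated carbon.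

The changed group is the aryl group on the dimethyl carbon. In the 2-methoxyphenyl member, a methoxy group stands on the ring carbon directly beside the one bonded to the dimethyl carbon. In the 3-cyanophenyl member, a cyano group stands on the ring with one ring carbon between it and that position. The dimethyl carbon is the atom next to C5, so the aryl group sits further off from the atoms whose bonds change, on both sides of each reaction.

One definition serves both members: right-hand side less left-hand side, taken between the separate, relaxed molecules of the two sides; which member has the lower, that is the more negative, reaction energy is said only for differences above 1.0 kcal/mol; neither the level nor the medium changes: each number is a reaction energy at B3LYP-D3(BJ)/def2-SVP in the gas phase; the four numbers rest on the structures optimised at B3LYP-D3(BJ)/def2-SVP, on which the harmonic frequencies are computed at the same level; the zero-point-corrected energy of a molecule is its electronic energy together with what its harmonic vibrations hold at absolute zero.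

Taken in electronic energy, the reaction energy is -60.1 kcal/mol in the 2-methoxyphenyl member's case and -58.6 kcal/mol in the 3-cyanophenyl member's: the 2-methoxyphenyl member is lower in reaction energy by 1.5 kcal/mol.

For the reaction energy in the zero-point-corrected energy the calculation returns -56.2 kcal/mol for the 2-methoxyphenyl member and -54.8 kcal/mol for the 3-cyanophenyl member; the 2-methoxyphenyl member's reaction energy is the lower of the two, by 1.4 kcal/mol.

Subtracting the 2-methoxyphenyl member's reaction energy from the 3-cyanophenyl member's gives the energy of a formal exchange: the 3-cyanophenyl member's reaction forwards, the 2-methoxyphenyl member's backwards.

The step from electronic energy to the zero-point-corrected energy changes the reaction energy of the 2-methoxyphenyl member by +3.9 kcal/mol and that of the 3-cyanophenyl member by +3.8 kcal/mol; that takes the difference from +1.5 kcal/mol to +1.4 kcal/mol: a change of 0.1 kcal/mol.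

The count for this class covers 177 pairs built from 135 reactions: a pair's difference changes by a median of 0.1 kcal/mol, against 3.7 kcal/mol for a reaction energy alone, both as sizes; in eight pairs out of ten the change is 0.2 kcal/mol or less; a lower member is named in electronic energy in 79 pairs; in the zero-point-corrected energy that member stays lower in 76, gives way in none, and the call is too close in 3; this pair was itself counted.

Given a further pair from this class, take the difference in the zero-point-corrected energy to be its value in electronic energy: within 0.2 kcal/mol of that value eight times out of ten; the lower member stays the lower in 76 of 79 pairs that can be ranked; one reaction energy alone shifts by 3.7 kcal/mol in the median, at least double the 0.1 kcal/mol of a difference; the counts compare one setting with the other and give no verdict on the harmonic treatment.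

Held against that rule, this pair's difference changes by 0.1 kcal/mol, within the rule's 0.2 kcal/mol; in electronic energy as in the zero-point-corrected energy, the lower reaction energy belongs to the 2-methoxyphenyl member.

How often such an estimate holds was counted on some computed cases of the class; for further cases it may hold less often.

B3LYP-D3(BJ)/def2-SVP puts the electronic reaction energies too low: on the same geometries ωB97M-V/def2-TZVP gives -52.7 kcal/mol for the 2-methoxyphenyl member and -51.0 kcal/mol for the 3-cyanophenyl member.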